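`N/[CH:7]=[C:9](\N)N[CH:3]=O`

Which bonds have to be made and broken among C7, C9, C3 and H3 in `N/[CH:7]=[C:9](\N)N[CH:3]=O>>N[CH2:7][C:9]1(N)N[C:3]1=O`, and what can I carry from its barrier to a next step of the same kind?

In this step, as in every member of its class, a carbon-carbon bond forms, a carbon-hydrogen bond forms, a carbon-hydrogen bond breaks and a carbon-carbon double bond becomes a single bond; the members are steps that start from one molecule, all from a public data set and recomputed here. Of a structure only the changing bonds, and which of them have an atom in common, decide on membership; 9 non-hydrogen atoms is the largest member's size.

Let us go through it slowly, starting with the reactant. It is an open chain built on the double bond C9-C7. C7 carries an amino group and one hydrogen. C9 carries a second amino group and a nitrogen that bears one hydrogen of its own and links C9 to the formyl carbon C3. C3 holds a doubly bonded oxygen and the formyl hydrogen H3.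

Now the changes, one bond at a time. H3 moves from carbon to carbon: C3-H3 breaks and C7-H3 forms. In the same step C9-C3 forms, joining the formyl carbon to the alkene carbon that holds the linking nitrogen, and C9-C7 drops to a single bond. At the saddle point the reacting atoms form a ring of four atoms.

What is new in the product is a three-membered ring of C9, C3 and the nitrogen between them, a ring amide. C3 now bears the oxygen, the ring nitrogen and C9, with no hydrogen. C9 has four non-hydrogen neighbours. C7 is a methylene carbon holding the former H3, its original hydrogen and its amino group.

Counted from the minimum at the reactant end of the path: electronic energies, gas phase, geometries from B3LYP-D3(BJ)/def2-SVP throughout. From B3LYP/def2-SVP to B3LYP-D3(BJ)/def2-SVP this step's barrier goes from 91.6 kcal/mol to 91.4 kcal/mol: by -0.2 kcal/mol. Among the 53 steps of its class computed alike the median move is +0.1 kcal/mol; between -0.6 kcal/mol and +0.7 kcal/mol lie eight of ten: this step lies inside that span. The class's median move is small, +0.1 kcal/mol, so it is the allowance that counts; what carries over to a next step computed alike is the barrier at B3LYP/def2-SVP plus the class's median, with an allowance of 0.7 kcal/mol, as an estimate of the barrier at B3LYP-D3(BJ)/def2-SVP: of the steps counted, eight of ten or more bear that out. With nothing added this step's barriers at B3LYP/def2-SVP and at B3LYP-D3(BJ)/def2-SVP lie 0.2 kcal/mol apart; with the median added the sum reads 91.7 kcal/mol and misses by 0.3 kcal/mol: within the allowance; here the barrier at B3LYP/def2-SVP taken as it is lies nearer than the sum. The 53 steps counted include this step.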